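What happens along the path when these two molecules meet, and how high is the climb?

Let's begin with the drawing, since a lot can be read off it: `C[c:4]1[n:1][n:6][cH:2][n:3][n:7]1.c1ccc(C[CH:11]=[CH2:10])cc1>>C[C@:4]12[N:1]=[N:6][C@H:2]([N:3]=[N:7]1)[CH2:10][C@H:11]2Cc1ccccc1`. The molecule `C[c:4]1[n:1][n:6][cH:2][n:3][n:7]1` is a six-membered ring of four nitrogens and two carbons. In that ring, C4 carries a methyl group and sits between N1 and N7. Across from it, C2 carries only a hydrogen and sits between N6 and N3. In the partner `[CH2:10]=[CH:11]Cc1ccccc1`, C11 carries the benzyl group and C10 is the methylene end. Two bonds form, C4-C11 and C2-C10. C11-C10 drops to a single bond, and the drawn product has double bonds at N1-N6 and N7-N3.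

As drawn, from left to right, this step is a Diels-Alder reaction of an azine with an alkene or allene.

Before any calculation, what could be argued from these structures alone? The forecaster reasoned that the methyl group on C4 would make that carbon less electrophilic than C2. It reasoned that the terminal carbon C10 would carry the larger frontier lobe of the alkene. The forecaster concluded that C2-C10 should change before C4-C11 along the path. It expected one stage with no intermediate because the ring should stabilise no open form well enough. The forecaster reasoned that the barrier would be that of a ring bearing only a methyl group meeting an unactivated alkene. The transition state should be central for a step expected to be exothermic but not strongly so.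

Now let's follow the path itself. The level is B3LYP-D3(BJ)/def2-SVP in the gas phase, the energies are given in electronic energy and a barrier is counted from the complex of the two partners, unless something else is named. Charges are IAO charges and bond orders are Wiberg bond orders in the IAO basis.

In the calculation, for the pairs C4-C11 and C2-C10, 1% into the stretch of the path in which the bonds change, the electronic energy at B3LYP-D3(BJ)/def2-SVP in the gas phase stands at 7.6 kcal/mol above the complex of the two partners; C4-C11 is 2.71 Å long (bond order 0.05), C2-C10 is 2.63 Å long (0.06).

Where on the path does the transition state lie? The transition state is reached at 52% of the stretch of the path in which the bonds change. As for its position, the blind forecast that the transition state would be central does not hold: the two forming bonds have made 38% of their change in bond order at the transition state, on average: by that measure (under 40% early, over 60% late) it is early; where it lies on the way, in per cent of the stretch, is another measure.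

How high is that saddle point? The calculation gives an 18.5 kcal/mol barrier above the complex of the two partners, in electronic energy at ωB97M-V/def2-TZVP//B3LYP-D3(BJ)/def2-SVP in the gas phase. Beside it stands a 16.4 kcal/mol barrier above the complex of the two partners, in electronic energy at B3LYP-D3(BJ)/def2-SVP in the gas phase. On the height of the climb, the blind forecast of 22.0 kcal/mol for the barrier in electronic energy above the complex of the two partners at B3LYP-D3(BJ)/def2-SVP in the gas phase turned out 5.6 kcal/mol too high.

Do C2-C10 and C4-C11 change together or one after the other? C2-C10 reaches half of its change at 57% of the stretch of the path in which the bonds change, and C4-C11 reaches half of its change at 64% of that stretch. The blind forecast that C2-C10 would change before C4-C11 along the path has the numbers leaning in its favour: they put C2-C10 ahead, though not by enough on every measure for a firm call. Concerning the shape of the path, the forecast that the path would run in one stage holds: along the path the bonds change in one stage.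

Then look at C4-C11 and C2-C10 once more: 96% into the stretch of the path in which the bonds change, the electronic energy at B3LYP-D3(BJ)/def2-SVP in the gas phase stands at 7.6 kcal/mol below the complex of the two partners; C4-C11 is 1.78 Å long (bond order 0.82), C2-C10 is 1.61 Å long (0.91).

The point at 96% of that stretch is not the path's end: its energy stands 9.1 kcal/mol above the minimum at the product end of the path. This step has a reaction energy that comes to -16.7 kcal/mol between the minima at the two ends of the path, in electronic energy at B3LYP-D3(BJ)/def2-SVP in the gas phase. B3LYP-D3(BJ)/def2-SVP puts this step's reaction energy too high: on the same geometries ωB97M-V/def2-TZVP gives -22.0 kcal/mol.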